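`C/[N:2]=[N:1]/N/[CH:13]=[CH:9]\[NH2:14]>>[H]/[N:14]=[CH:9]/[CH:13]1N[N:1]1[NH:2]C` is the first reaction, and its named atoms can be read along the chain of the reactant. N2 is a nitrogen that carries a methyl group and is doubly bonded to N1. N1 is bonded on to an unlabelled nitrogen with one hydrogen, and that nitrogen is bonded to C13. C13 and C9 are the two carbons of a carbon-carbon double bond, each with one hydrogen. N14 is the nitrogen of an amino group on C9, and H14 is one of its two hydrogens.

`N[C:8](/[N:3]=[CH:4]/N)=[C:11](O)O>>N[C:8]1=[N:3][CH:4](N)[C:11]1(O)O` is the second reaction. C8 is a carbon that bears an amino group, is doubly bonded to C11 and singly bonded to N3. C11 is a carbon with two hydroxyl groups. N3 is a nitrogen that carries no hydrogen and is doubly bonded to C4. C4 is a carbon with one hydrogen and an amino group of its own.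

What changes in the first reaction? H14 leaves N14 and arrives at N2: N14-H14 breaks and N2-H14 forms. C13-N1 forms too, and with it a ring closes. Along the chain, N14-C9 rises to a double bond, C13-C9 drops to a single bond and N1-N2 drops to a single bond. At the transition state the reacting atoms form a ring of six atoms: N2, N1, C13, C9, N14 and H14.

What is there at the end that was not there at the start? The product holds a ring of three atoms, made of C13, N1 and the unlabelled nitrogen that joined them all along. C9 and N14 are now a carbon-nitrogen double bond that hangs on C13, and N14 keeps one hydrogen. N2 is an amine nitrogen outside the ring, bonded to N1, to its methyl group and to the former H14. The nitrogen-nitrogen double bond and the carbon-carbon double bond of the reactant are gone.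

What changes in the second reaction? C11-C4 forms, the one new bond here, and nothing breaks. Around it, C11-C8 drops to a single bond, C8-N3 rises to a double bond and C4-N3 drops to a single bond. At the transition state the reacting atoms form a ring of four atoms: C11, C8, N3 and C4.

What does its product show? It holds a ring of four atoms with one carbon-nitrogen double bond in it, between C8 and N3. C11 still bears its two hydroxyl groups, C8 and C4 still bear their amino groups, and C4 still has its hydrogen. Every substituent stays where it was.

Where are the two alike, and where are they not? Each starts from an open chain with two double bonds and an amino group, and each ends with a ring and one carbon-nitrogen double bond. The rings differ in size, and so do the rings of reacting atoms. One chain holds three nitrogens in a row and no oxygen; the other holds two hydroxyl groups and no nitrogen-nitrogen bond. One new ring bond joins carbon to nitrogen, the other carbon to carbon. On the count of molecules and on the hydrogen, in the first reaction a hydrogen is among the atoms whose bonds form or break, in the second reaction none is; both start from one molecule and end as one.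

How high is each barrier, and how does it read in each kind of energy?

All barriers here stand at ωB97M-V/def2-TZVP on geometries from B3LYP-D3(BJ)/def2-SVP in the gas phase; each barrier is counted from the minimum at the reactant end of the path. Zero-point and thermal terms come from the frequencies at B3LYP-D3(BJ)/def2-SVP, at 298.15 K. From electronic energy to free energy, the first reaction's barrier in kcal/mol reads 38.8, 38.1 (zero-point energy added), 37.2 (enthalpy), 39.4 (free energy, harmonic, 1 atm), 39.2 (free energy, low modes after Grimme, 1 M). For the second reaction, in kcal/mol: 35.4 in electronic energy, 34.2 with zero-point energy, 33.8 as an enthalpy, 35.0 as a free energy (harmonic, 1 atm), 34.8 as a free energy (low modes after Grimme, 1 M).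

What does the step to zero-point energy do in each? In the calculation, zero-point energy shifts the second reaction's barrier by -1.2 kcal/mol and the first reaction's by -0.7 kcal/mol; 0.5 kcal/mol lies between the two steps, and the lower one is the second reaction's.

What of the step that leads on from the enthalpy? Here from enthalpy to free energy (harmonic, 1 atm) the first reaction's barrier shifts by +2.2 kcal/mol and the second reaction's by +1.2 kcal/mol; 1.0 kcal/mol lies between the two steps, and the higher one is the first reaction's.

Where does each zero-point step stand among computed reactions of its own kind? Among the 2,900 computed reactions from one molecule with a hydrogen among the atoms whose bonds form or break the zero-point step has a median of -3.7 kcal/mol and its first and last tenth at -5.5 kcal/mol and -2.6 kcal/mol: the first reaction's, -0.7 kcal/mol, lies above the last. Among the 4,051 computed reactions from one molecule with no hydrogen among the atoms whose bonds form or break the zero-point step has a median of -1.8 kcal/mol and its first and last tenth at -3.3 kcal/mol and -0.8 kcal/mol: the second reaction's, -1.2 kcal/mol, lies between these two tenths.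

Does the change of standard state touch either barrier? From 1 atm to 1 M neither free-energy barrier moves: in each reaction one species becomes one saddle point.

Which barrier is the higher at the two ends of the series? The computed answer is that the first reaction's barrier is the higher in both: by 3.4 kcal/mol in electronic energy and by 4.4 kcal/mol in free energy (low modes after Grimme, 1 M), a gap wider by 1.0 kcal/mol.

How does this pair stand among others of its kind? For these two reactions, the zero-point step is not the lower where a hydrogen is among the atoms whose bonds form or break: against the run of pairs of this kind, of which 81 in 100 show it.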